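`O=[C:3]1[CH2:8][CH:4]=[CH:7][C@H:6](C2CCCC2)[O:2]1>>O=[C:3]=[O:2].C1CCC(/[CH:6]=[CH:7]/[CH:4]=[CH2:8])C1`

`O=[C:3]1[CH2:8][CH:4]=[CH:7][C@H:6](c2ccccn2)[O:2]1>>O=[C:3]=[O:2].c1ccc(/[CH:6]=[CH:7]/[CH:4]=[CH2:8])nc1`

Each of the two reactions drawn here, read from left to right, is a retro-hetero-Diels-Alder loss of carbon dioxide from a 3,6-dihydro-2-pyranone to a diene.

Both reactions start from the same six-membered lactone ring, and its atoms carry the same labels in each. Going round the ring, there is the carbonyl carbon C3, the methylene carbon C8, the alkene carbons C4 and C7, the ring carbon C6 with its one hydrogen, and the ring oxygen O2, which is bonded back to C3. In both members two bonds break, C8-C3 and C6-O2. C3 leaves with O2 and its carbonyl oxygen, and O2-C3 rises to a double bond. The four carbons left behind make up the diene: C7-C6 and C8-C4 each rise to a double bond, and C4-C7 drops to a single bond.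

One group is changed, and it sits on C6, an atom that loses its bond to O2. The cyclopentyl member has a saturated five-membered carbon ring there, joined through one of its ring carbons. The 2-pyridyl member has a six-membered pyridine ring there, joined through the carbon next to the ring nitrogen. Each member gives carbon dioxide and a butadiene with the group on its end carbon C6, drawn trans across C7-C6, and a terminal methylene at C8.

The numbers compared are electronic energies in the gas phase; the geometries come from B3LYP-D3(BJ)/def2-SVP for both levels; no lower barrier is named where the two lie within 1.0 kcal/mol; both members' barriers are counted from the reactant at its lowest located minimum.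

For the cyclopentyl member the barrier at M06-2X/def2-TZVP is 43.6 kcal/mol, for the 2-pyridyl member it is 41.4 kcal/mol, a gap of 2.2 kcal/mol with the 2-pyridyl member as the lower.

At ωB97M-V/def2-TZVP, the cyclopentyl member has a barrier of 42.5 kcal/mol and the 2-pyridyl member one of 40.3 kcal/mol; the 2-pyridyl member's is the lower by 2.2 kcal/mol.

With the change of level the cyclopentyl member's barrier moves by -1.1 kcal/mol and the 2-pyridyl member's by -1.1 kcal/mol; the gap, the 2-pyridyl member's barrier less the cyclopentyl member's, stays at -2.2 kcal/mol: unchanged to the tenth.

Across 387 counted pairs of 306 reactions in this class, barriers move by 1.5 kcal/mol in the median, gaps by 0.2 kcal/mol, each taken without its sign; in eight of ten pairs the gap moves by 0.4 kcal/mol at most; among the 255 pairs with a called gap at M06-2X/def2-TZVP the order is the same at ωB97M-V/def2-TZVP for 243, the other way round for none and too close to call for 12; this pair is among those counted.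

Where a further pair of the class comes in, carry the gap over from M06-2X/def2-TZVP to ωB97M-V/def2-TZVP unchanged and allow 0.4 kcal/mol, which covers eight cases of ten; a barrier by itself moves by 1.5 kcal/mol in the median, at least twice as far as a gap (0.2 kcal/mol); the 0.4 kcal/mol comes from the spread of the gaps' moves and says nothing of the error of either level.

For this pair the gap's move is 0.0 kcal/mol: within the 0.4 kcal/mol that covers eight cases of ten; the pair's order holds: the 2-pyridyl member has the lower barrier at M06-2X/def2-TZVP and at ωB97M-V/def2-TZVP.

How often such an estimate holds was counted on some computed cases of the class; for further cases it may hold less often.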